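Groups first, straight off the drawing: `N#C[C:4]1=[C:2](C#N)[C@@H:11]2[CH2:10][CH2:6][C@H:5]1[CH:9]=[C:1]2c1c(F)c(F)c(F)c(F)c1F>>N#C[c:4]1[c:2](C#N)[cH:11][c:1](-c2c(F)c(F)c(F)c(F)c2F)[cH:9][cH:5]1.[CH2:10]=[CH2:6]`. As drawn, from left to right, this step is a retro-Diels-Alder loss of an alkene from a bicyclooctadiene to an arene. The left side is one molecule and the right side two, an arene and ethene. In the reactant the two bridgehead carbons are C5 and C11, each carrying one hydrogen, and three bridges of two carbons link them. One bridge is C6-C10, two methylene carbons, with C6 bonded to C5 and C10 bonded to C11. Another is the double bond C2-C4, with a cyano group on each of its carbons; C4 is bonded to C5, and C2 is bonded to C11. The remaining bridge is the double bond C9-C1: C9 carries one hydrogen and is bonded to C5, while C1 carries the pentafluorophenyl group and is bonded to C11. Two bonds break, C11-C10 and C5-C6, and both methylene carbons leave as ethene, in which C6-C10 rises to a double bond. The six-membered ring of C4, C2, C11, C1, C9 and C5 is drawn as the benzene ring of the arene. C11-C2, C11-C1, C4-C5 and C5-C9, drawn single in the reactant, gain double-bond character, and C2-C4 and C9-C1, drawn double in the reactant, are ring bonds of the arene. In that arene the two cyano groups stand on the neighbouring carbons C2 and C4, and the pentafluorophenyl group on C1 stands para to C4 and meta to C2. Every structure stays as optimised in the gas phase; a solvent model changes the energy alone; the zero of every barrier is the reactant at its lowest located minimum; one level serves throughout, B3LYP-D3(BJ)/def2-SVP, and the energies are electronic. In the gas phase this step's barrier is 31.4 kcal/mol; in a conductor-like polarizable continuum model of acetonitrile it is 30.2 kcal/mol, and the shift is -1.2 kcal/mol. Taking the 158 counted steps of the class together, the median of the shifts is -0.7 kcal/mol, and -1.2 kcal/mol to -0.1 kcal/mol is the span of eight in ten; this step is one of the counted; it lies at the lower edge of that span. When a further step of the class is taken up, the barrier in the gas phase less 0.7 kcal/mol serves as the estimate of the one in the conductor-like model of acetonitrile; that estimate has a margin of 0.6 kcal/mol (so far does the span reach from its median); the margin is as wide as the shift scatters in the class and says nothing of a model's accuracy; with 0.6 kcal/mol of margin on 0.7 kcal/mol, eight cases of ten share the sign of the shift, while its size runs from -1.2 kcal/mol to -0.1 kcal/mol. Worked through for this step, 31.4 kcal/mol less 0.7 kcal/mol equals 30.7 kcal/mol, and the calculation in the conductor-like model of acetonitrile has 30.2 kcal/mol, a distance of 0.5 kcal/mol, inside the margin; the barrier in the gas phase, left as it is, lies 1.2 kcal/mol from the value computed in the conductor-like model of acetonitrile.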